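The dimethoxymethyl member: `Cl[c:1]1o[cH:7][cH:9][cH:8]1.COC(OC)[CH:3]=[O:2]>>COC(OC)[C@H:3]1[C@:1]2(Cl)O[C@@H:7]([CH:9]=[CH:8]2)[O:2]1`. The 1,3-dioxolan-2-yl member: `Cl[c:1]1o[cH:7][cH:9][cH:8]1.C1COC([CH:3]=[O:2])O1>>Cl[C@@:1]12O[C@@H:7]([CH:9]=[CH:8]1)[O:2][C@H:3]2C1OCCO1`. One class holds both reactions shown: taken from left to right as drawn, either one is a hetero-Diels-Alder reaction of a diene with a heterodienophile.

Both reactions have the same diene on the left-hand side: a chlorofuran, a five-membered ring with the chlorine on C1, the ring oxygen between C1 and C7, and C8 and C9 completing the ring. Its partner in each reaction is an aldehyde, in which C3 is double-bonded to O2 and carries one hydrogen and the group that varies. The right-hand side of each reaction is one bridged molecule: the ring oxygen links C1 and C7, and a six-membered ring runs through C1, C3, O2, C7, C9 and C8. Two new bonds stand on the right-hand side: C1-C3 forms and C7-O2 forms. C1-C8 drops to a single bond, C9-C7 drops to a single bond, and C3-O2 drops to a single bond; C8-C9 rises to a double bond. The varied group in the dimethoxymethyl member is a carbon bearing one hydrogen and two methoxy groups. In the 1,3-dioxolan-2-yl member, the two oxygens on that carbon are tied by a two-carbon bridge into a five-membered ring. On both sides of each reaction, this carbon is bonded directly to C3, an atom whose bonds change. On the right-hand side, C3 is a member of the new ring, between C1 and O2.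

Reactants and products keep the structures optimised at B3LYP-D3(BJ)/def2-SVP, at whichever level their energy is computed; the reaction energies compared are electronic ones, for the gas phase; lower means further towards the negative; at 1.0 kcal/mol or less apart, two reaction energies are too close to call; right-hand side less left-hand side, taken between the separate, relaxed molecules of the two sides: that is either member's reaction energy. The reaction energies at B3LYP/def2-SVP are 9.7 kcal/mol (the dimethoxymethyl member) and 6.7 kcal/mol (the 1,3-dioxolan-2-yl member): a difference of 3.0 kcal/mol, and the 1,3-dioxolan-2-yl member lies lower. For the reaction energy at B3LYP-D3(BJ)/def2-SVP the calculation returns 1.1 kcal/mol for the dimethoxymethyl member and -1.7 kcal/mol for the 1,3-dioxolan-2-yl member; the difference comes to 2.8 kcal/mol, and the lower value belongs to the 1,3-dioxolan-2-yl member. Run the 1,3-dioxolan-2-yl member's reaction forwards and the dimethoxymethyl member's backwards, on paper: the energy of that exchange is the 1,3-dioxolan-2-yl member's reaction energy less the dimethoxymethyl member's. Putting B3LYP-D3(BJ)/def2-SVP in place of B3LYP/def2-SVP shifts the dimethoxymethyl member's reaction energy by -8.6 kcal/mol and the 1,3-dioxolan-2-yl member's by -8.4 kcal/mol; with its sign, the difference is -3.0 kcal/mol before and -2.8 kcal/mol after the change, 0.2 kcal/mol apart. The count for this class covers 1,499 pairs built from 1,358 reactions: signs aside, the median is 6.8 kcal/mol for a reaction energy's shift and 0.4 kcal/mol for a difference's change, and 1.3 kcal/mol bounds the change in eight pairs out of ten; a lower member can be named at B3LYP/def2-SVP in 1,148 pairs: at B3LYP-D3(BJ)/def2-SVP the same member is lower in 1,013, the other in 6, and the call is too close in 129; the pairs counted for the class include this pair. For a pair of the class that was not counted, the difference at B3LYP/def2-SVP is kept as the estimate at B3LYP-D3(BJ)/def2-SVP, with 1.3 kcal/mol either way covering eight cases out of ten; the lower member stays the lower in 1,013 of 1,148 pairs that can be ranked; for a single reaction energy the median shift is 6.8 kcal/mol: at least twice a difference's 0.4 kcal/mol; the accuracy of either level is not what these counts test. This pair: a change of 0.2 kcal/mol in the difference, within the 1.3 kcal/mol that covers eight pairs in ten; the 1,3-dioxolan-2-yl member stays the lower member, at B3LYP/def2-SVP and at B3LYP-D3(BJ)/def2-SVP.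

How often such an estimate holds was counted on some computed cases of the class; for further cases it may hold less often.

On the same geometries the more reliable ωB97M-V/def2-TZVP gives reaction energies of -2.2 kcal/mol for the dimethoxymethyl member and -5.0 kcal/mol for the 1,3-dioxolan-2-yl member. Whether the step for the dimethoxymethyl member is uphill or downhill therefore depends on the level.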